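Two methyl groups sit on this ring, one on a ring nitrogen and one on a ring carbon: `Cc1c[n:3]([CH3:7])[n:6][n:1]1>>Cc1c[n+:3]([CH2-:7])[nH:6][n:1]1`. The class of this step gathers steps that start from one molecule, drawn from two public data sets and recomputed at one level, in each of which, as here, a hydrogen-nitrogen bond forms and a carbon-hydrogen bond breaks. Membership goes by the changing bonds and by which of them share an atom, not by what else the molecule bears; the largest member has 9 non-hydrogen atoms.

Which atoms make up the ring? N3, N6 and N1 are three nitrogens in a row, and two carbons close the five-membered ring, a triazole. The carbon bonded to N1 bears one methyl group, and the carbon bonded to N3 bears one hydrogen.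

What stands at the reacting atoms? N3 bears the other methyl group, whose carbon is C7, and H7 is one of the three hydrogens on C7. N6 is the ring nitrogen next to N3; its two neighbours are N3 and N1, and it bears nothing else. C7 and N6 are both bonded to N3, so the atom that receives H7 lies two bonds from the atom that gives it up.

Which bonds change as drawn? The C7-H7 bond breaks and the N6-H7 bond forms in the same step.

What is new in the product, `[CH2-:7][n+:3]1cc(C)[n:1][nH:6]1`? N6 bears the former H7, C7 is a methylene end with two hydrogens and a formal negative charge, and N3 bears a formal positive charge. The two formal charges stand on adjacent atoms, and the molecule as a whole is neutral.

One level throughout, B3LYP-D3(BJ)/def2-SVP, geometries and harmonic frequencies included; 298.15 K, an ideal gas at 1 atm; in this class one molecule passes through the saddle point; each barrier is taken from the minimum at the reactant end of the path. Zero-point energy, thermal enthalpy and entropy all change on the way up; the first two changes, and minus the temperature times the third, make the electronic barrier a free energy of activation. This step's barrier: 70.1 kcal/mol in electronic energy, 66.3 kcal/mol in free energy; the correction is -3.8 kcal/mol. Four in five of 197 counted steps of the class show a correction from -4.4 kcal/mol to -3.0 kcal/mol, median -3.7 kcal/mol; this step's correction lies inside that range. Taking 3.7 kcal/mol off the electronic barrier of each of these steps gave the one in free energy to within 0.7 kcal/mol in at least four cases in five: the margin to keep. Applied here the rule yields 66.4 kcal/mol, the calculation 66.3 kcal/mol; that leaves 0.1 kcal/mol, which is inside the margin.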